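How high is the barrier of the step `Br/[CH:2]=[CH:9]/[CH:6]=[CH2:1].O=C[C:7](F)=[CH2:4]>>O=C[C@@:7]1(F)[CH2:1][CH:6]=[CH:9][C@H:2](Br)[CH2:4]1` at each level of theory applied to its optimised structures?

At the saddle point the reacting atoms form a ring of six atoms: C1, C6, C9, C2, C4 and C7. In `[CH2:1]=[CH:6]/[CH:9]=[CH:2]/Br` the bromine stands on C2, and C1 is the methylene end. In `[CH2:4]=[C:7](F)C=O` C7 bears the fluorine and the formyl group, and C4 is the methylene end. C1-C7 and C2-C4 form. C6-C9 rises to a double bond, while C1-C6, C9-C2 and C7-C4 each drop to a single bond. The step drawn here, read from left to right, is a Diels-Alder reaction. The transition state is exo, with the formyl group s-cis to the reacting C7-C4 double bond.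

The saddle point and the minima on both sides were optimised at B3LYP-D3(BJ)/def2-SVP, and every other level is a single point on those geometries. What barrier does each level give? What reaction energy does each give? And by how much does each single-point barrier differ from the barrier of the geometry's own level?

The setting, unless another is named: electronic energy, B3LYP-D3(BJ)/def2-SVP, the gas phase, with a barrier measured from the separated molecules. The calculation opens with an 11.5 kcal/mol barrier at B3LYP-D3(BJ)/def2-SVP in the gas phase, in electronic energy, above the separated molecules. The single points begin with a 14.3 kcal/mol barrier at M06-2X/6-31G(d)//B3LYP-D3(BJ)/def2-SVP in the gas phase, in electronic energy, above the separated molecules. The same functional on another basis set brings a 17.0 kcal/mol barrier at M06-2X/def2-TZVP//B3LYP-D3(BJ)/def2-SVP in the gas phase, in electronic energy, above the separated molecules. A new functional, again on two basis sets, gives a 16.4 kcal/mol barrier at ωB97X-D/def2-SVP//B3LYP-D3(BJ)/def2-SVP in the gas phase, in electronic energy, above the separated molecules. Its partner is a 19.3 kcal/mol barrier at ωB97X-D/def2-TZVP//B3LYP-D3(BJ)/def2-SVP in the gas phase, in electronic energy, above the separated molecules. The remaining single point gives an 18.1 kcal/mol barrier at ωB97M-V/def2-TZVP//B3LYP-D3(BJ)/def2-SVP in the gas phase, in electronic energy, above the separated molecules.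

Now the reaction energies, in the same order. Closing the ring comes with a -47.3 kcal/mol reaction energy at B3LYP-D3(BJ)/def2-SVP in the gas phase, in electronic energy, between the separate, relaxed molecules of the two sides. The single points begin with a -53.2 kcal/mol reaction energy at M06-2X/6-31G(d)//B3LYP-D3(BJ)/def2-SVP in the gas phase, in electronic energy, between the separate, relaxed molecules of the two sides. Its partner on the other basis set is a -47.1 kcal/mol reaction energy at M06-2X/def2-TZVP//B3LYP-D3(BJ)/def2-SVP in the gas phase, in electronic energy, between the separate, relaxed molecules of the two sides. The next pair opens with a -53.6 kcal/mol reaction energy at ωB97X-D/def2-SVP//B3LYP-D3(BJ)/def2-SVP in the gas phase, in electronic energy, between the separate, relaxed molecules of the two sides. It closes with a -47.0 kcal/mol reaction energy at ωB97X-D/def2-TZVP//B3LYP-D3(BJ)/def2-SVP in the gas phase, in electronic energy, between the separate, relaxed molecules of the two sides. The remaining single point gives a -49.2 kcal/mol reaction energy at ωB97M-V/def2-TZVP//B3LYP-D3(BJ)/def2-SVP in the gas phase, in electronic energy, between the separate, relaxed molecules of the two sides.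

The shifts in the barrier take the levels in the same order. To begin, set against B3LYP-D3(BJ)/def2-SVP, M06-2X/6-31G(d)//B3LYP-D3(BJ)/def2-SVP raises the barrier, counted from the separated molecules, by 2.8 kcal/mol; both barriers are in electronic energy in the gas phase. Next, set against B3LYP-D3(BJ)/def2-SVP, M06-2X/def2-TZVP//B3LYP-D3(BJ)/def2-SVP raises the barrier, counted from the separated molecules, by 5.5 kcal/mol; both barriers are in electronic energy in the gas phase. Moving on, set against B3LYP-D3(BJ)/def2-SVP, ωB97X-D/def2-SVP//B3LYP-D3(BJ)/def2-SVP raises the barrier, counted from the separated molecules, by 4.9 kcal/mol; both barriers are in electronic energy in the gas phase. Then set against B3LYP-D3(BJ)/def2-SVP, ωB97X-D/def2-TZVP//B3LYP-D3(BJ)/def2-SVP raises the barrier, counted from the separated molecules, by 7.8 kcal/mol; both barriers are in electronic energy in the gas phase. To close, set against B3LYP-D3(BJ)/def2-SVP, ωB97M-V/def2-TZVP//B3LYP-D3(BJ)/def2-SVP raises the barrier, counted from the separated molecules, by 6.6 kcal/mol; both barriers are in electronic energy in the gas phase.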